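`FC(F)(F)[C:5]1=[C:1](C(F)(F)F)[C@@H:8]2O[C@H:4]1[CH:3]=[CH:9]2>>FC(F)(F)[C:5]#[C:1]C(F)(F)F.o1[cH:8][cH:9][cH:3][cH:4]1`

`Fc1ccccc1[C@:8]12O[C@H:4]([CH:3]=[CH:9]1)[C:5](C(F)(F)F)=[C:1]2C(F)(F)F>>Fc1ccccc1-[c:8]1o[cH:4][cH:3][cH:9]1.FC(F)(F)[C:5]#[C:1]C(F)(F)F`

Taken from left to right as drawn, the one reaction is a retro-Diels-Alder loss of an alkyne from a 7-oxanorbornadiene to a furan and so is the other.

The single change between the two left-hand sides is the group on C8: a hydrogen atom in the hydrogen member, a 2-fluorophenyl group in the 2-fluorophenyl member. Each left-hand side is one bicyclic molecule: a six-membered carbon ring spanned by an oxygen bridge. The oxygen links the bridgehead carbons C8 and C4. C1 is bonded to C8 and C5 to C4, with a trifluoromethyl group on each of C1 and C5 and a double bond between them; C3 and C9 carry the other double bond, and that pair links C4 to C8 by the second carbon route. Each right-hand side has two separate molecules. One is common to both members: the alkyne with a trifluoromethyl group on each end of the C5-C1 triple bond. The other is a furan, the plain one in the hydrogen member and one bearing the 2-fluorophenyl group on C8 in the 2-fluorophenyl member. Two bonds break in both reactions: C8-C1 and C4-C5. Between atoms already bonded, C5-C1 rises to a triple bond, C8-C9 and C3-C4 each rise to a double bond, and C9-C3 drops to a single bond. The changed group sits directly on C8 on both sides, an atom that loses its bond to C1 and gains a double bond to C9. Within the 2-fluorophenyl group the fluorine stands further off, on the ring carbon next to the one bonded to C8.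

Which member has the lower, that is the more negative, reaction energy is said only for differences above 1.0 kcal/mol; either member's reaction energy is a difference between the separate, relaxed molecules of the two sides: right-hand side less left-hand side; the structures of reactants and products were optimised once, at B3LYP-D3(BJ)/def2-SVP, and both levels use them; the four reaction energies are electronic energies, computed for the gas phase.

The hydrogen member's reaction energy at B3LYP-D3(BJ)/def2-SVP amounts to 23.4 kcal/mol, the 2-fluorophenyl member's to 19.8 kcal/mol, so that the 2-fluorophenyl member lies 3.6 kcal/mol lower.

The hydrogen member has a reaction energy of 25.8 kcal/mol at ωB97M-V/def2-TZVP, the 2-fluorophenyl member one of 23.2 kcal/mol, so that the 2-fluorophenyl member lies 2.6 kcal/mol lower.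

Subtracting the hydrogen member's reaction energy from the 2-fluorophenyl member's gives the energy of a formal exchange: the 2-fluorophenyl member's reaction forwards, the hydrogen member's backwards.

The hydrogen member's reaction energy shifts by +2.4 kcal/mol between B3LYP-D3(BJ)/def2-SVP and ωB97M-V/def2-TZVP; the 2-fluorophenyl member's shifts by +3.4 kcal/mol; the difference was -3.6 kcal/mol and becomes -2.6 kcal/mol: a change of 1.0 kcal/mol.

Within the class (202 counted pairs from 157 reactions), one reaction energy shifts by 1.8 kcal/mol and a pair's difference by 0.4 kcal/mol (median sizes); in eight pairs out of ten the difference changes by 1.2 kcal/mol at most; ranking is possible at B3LYP-D3(BJ)/def2-SVP for 108 pairs: at ωB97M-V/def2-TZVP the ranking comes out the same in 98, opposite in none, too close to call in 10; that count includes this pair.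

In the case of one more pair from this class, the difference at B3LYP-D3(BJ)/def2-SVP is kept as the estimate at ωB97M-V/def2-TZVP, with 1.2 kcal/mol either way covering eight cases out of ten; in 98 of the 108 ranked pairs the lower member stays the same; the 0.4 kcal/mol of a difference compares with 1.8 kcal/mol for a reaction energy on its own: at least double; agreement between the two settings is counted; the accuracy of either level is a separate matter.

This pair: a change of 1.0 kcal/mol in the difference, within the 1.2 kcal/mol that covers eight pairs in ten; the ranking is the same both times: the 2-fluorophenyl member lies lower at B3LYP-D3(BJ)/def2-SVP and at ωB97M-V/def2-TZVP.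

How often such an estimate holds was counted on some computed cases of the class; for further cases it may hold less often.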